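`C1C[N+:8]([O-:1])=[CH:4]C1.CC(=O)N(C)C[C:5]#[CH:7]`

I start with the ring of reacting atoms at the saddle point: five atoms, O1, N8, C4, C5 and C7. The step as drawn is `C1C[N+:8]([O-:1])=[CH:4]C1.CC(=O)N(C)C[C:5]#[CH:7]>>CC(=O)N(C)C[C:5]1=[CH:7][O:1][N:8]2CCC[C@@H:4]21`. As drawn, from left to right, this step is a 1,3-dipolar cycloaddition of a nitrone to an alkyne. In `[O-:1][N+:8]1=[CH:4]CCC1`, O1 is bonded to N8, and N8 is double-bonded to C4. C4 and N8 both belong to the ring of that molecule, and O1 stands outside it. In `[CH:7]#[C:5]CN(C)C(C)=O`, C5 and C7 are the two ends of the triple bond. C7 is the terminal carbon, and C5 bears the chain with the amide. Two bonds form: C4-C5 and O1-C7. C4-N8 drops to a single bond. C5-C7 is a double bond in the product.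

The saddle point and the minima on both sides were optimised at B3LYP-D3(BJ)/def2-SVP. Every other level here is a single point on those structures. Three questions are open. How high is the barrier? How much energy does the step release? How far do those two numbers differ from level to level?

I fix the setting, unless another is named: electronic energy, B3LYP-D3(BJ)/def2-SVP, the gas phase, with a barrier measured from the separated molecules. The calculation gives a barrier of 5.2 kcal/mol at B3LYP-D3(BJ)/def2-SVP in the gas phase, in electronic energy, above the separated molecules. For the whole step I take a -52.6 kcal/mol reaction energy at B3LYP-D3(BJ)/def2-SVP in the gas phase, in electronic energy, between the separate, relaxed molecules of the two sides.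

Those two are my reference. I go through the basis sets now, one after another, and then the functionals. What does the next basis set give? I write down a barrier of 10.8 kcal/mol at B3LYP-D3(BJ)/def2-TZVP//B3LYP-D3(BJ)/def2-SVP in the gas phase, in electronic energy, above the separated molecules. The whole step comes to a -44.6 kcal/mol reaction energy at B3LYP-D3(BJ)/def2-TZVP//B3LYP-D3(BJ)/def2-SVP in the gas phase, in electronic energy, between the separate, relaxed molecules of the two sides. Set against B3LYP-D3(BJ)/def2-SVP, B3LYP-D3(BJ)/def2-TZVP//B3LYP-D3(BJ)/def2-SVP raises the barrier, counted from the separated molecules, by 5.6 kcal/mol; both barriers are in electronic energy in the gas phase.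

Another basis set. I note a barrier of 4.9 kcal/mol at B3LYP-D3(BJ)/6-31G(d)//B3LYP-D3(BJ)/def2-SVP in the gas phase, in electronic energy, above the separated molecules. Beside it goes a -54.8 kcal/mol reaction energy at B3LYP-D3(BJ)/6-31G(d)//B3LYP-D3(BJ)/def2-SVP in the gas phase, in electronic energy, between the separate, relaxed molecules of the two sides. Set against B3LYP-D3(BJ)/def2-SVP, B3LYP-D3(BJ)/6-31G(d)//B3LYP-D3(BJ)/def2-SVP moves the barrier, counted from the separated molecules, by 0.3 kcal/mol: the two values count as about the same; both barriers are in electronic energy in the gas phase.

Now the functionals. What comes out for the next name on my list? This entry holds a barrier of 14.0 kcal/mol at B3LYP/6-31G(d)//B3LYP-D3(BJ)/def2-SVP in the gas phase, in electronic energy, above the separated molecules. For the whole step I have a -46.1 kcal/mol reaction energy at B3LYP/6-31G(d)//B3LYP-D3(BJ)/def2-SVP in the gas phase, in electronic energy, between the separate, relaxed molecules of the two sides. Set against B3LYP-D3(BJ)/def2-SVP, B3LYP/6-31G(d)//B3LYP-D3(BJ)/def2-SVP raises the barrier, counted from the separated molecules, by 8.8 kcal/mol; both barriers are in electronic energy in the gas phase.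

I move on. The next entry is a barrier of 7.4 kcal/mol at M06-2X/6-31G(d)//B3LYP-D3(BJ)/def2-SVP in the gas phase, in electronic energy, above the separated molecules. Its partner for the whole step is a -58.7 kcal/mol reaction energy at M06-2X/6-31G(d)//B3LYP-D3(BJ)/def2-SVP in the gas phase, in electronic energy, between the separate, relaxed molecules of the two sides. Set against B3LYP-D3(BJ)/def2-SVP, M06-2X/6-31G(d)//B3LYP-D3(BJ)/def2-SVP raises the barrier, counted from the separated molecules, by 2.2 kcal/mol; both barriers are in electronic energy in the gas phase.

One level remains. I write down a barrier of 4.1 kcal/mol at PBE0-D3(BJ)/def2-SVP//B3LYP-D3(BJ)/def2-SVP in the gas phase, in electronic energy, above the separated molecules. With it stands a -59.2 kcal/mol reaction energy at PBE0-D3(BJ)/def2-SVP//B3LYP-D3(BJ)/def2-SVP in the gas phase, in electronic energy, between the separate, relaxed molecules of the two sides. Set against B3LYP-D3(BJ)/def2-SVP, PBE0-D3(BJ)/def2-SVP//B3LYP-D3(BJ)/def2-SVP lowers the barrier, counted from the separated molecules, by 1.1 kcal/mol; both barriers are in electronic energy in the gas phase.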